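The ring in which the bonds change, at the saddle point of `C[CH:4]=[N+:3]=[N-:9].C[C:2](C1CCC1)=[CH2:8]>>C[C@H:4]1[N:3]=[N:9][CH2:8][C@:2]1(C)C1CCC1`, has five atoms: C4, N3, N9, C8 and C2. C4 carries a methyl group and a hydrogen and is joined to N3, which in turn is joined to the terminal N9. As drawn, N3 bears a positive formal charge and N9 a negative one. On the other side stand C2, which bears a methyl group and a four-membered carbon ring, and the methylene end C8.

As drawn, from left to right, this step is a 1,3-dipolar cycloaddition of a diazo compound to an alkene.

Which bonds does the drawing ask to change? C4-C2 forms and N9-C8 forms, and these two new bonds link the molecules at both ends. C4-N3 drops to a single bond, and C2-C8 drops to a single bond. The drawn product is a five-membered ring with a double bond between its two nitrogens.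

On which structures do the energies stand? The saddle point and the minima on both sides were optimised at B3LYP-D3(BJ)/def2-SVP. The values at B3LYP-D3(BJ)/def2-TZVP and PBE0-D3(BJ)/def2-TZVP are single points on those structures. What does each of these levels do to the barrier of this step, and how high is the barrier at each? What follows is electronic energy at B3LYP-D3(BJ)/def2-SVP in the gas phase, with each barrier counted from the separated molecules, wherever nothing else is named.

What does going to B3LYP-D3(BJ)/def2-TZVP do to the barrier? In electronic energy in the gas phase, the change from B3LYP-D3(BJ)/def2-SVP to B3LYP-D3(BJ)/def2-TZVP//B3LYP-D3(BJ)/def2-SVP raises the barrier, counted from the separated molecules, by 2.7 kcal/mol.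

And going to PBE0-D3(BJ)/def2-TZVP? In electronic energy in the gas phase, the change from B3LYP-D3(BJ)/def2-SVP to PBE0-D3(BJ)/def2-TZVP//B3LYP-D3(BJ)/def2-SVP raises the barrier, counted from the separated molecules, by 1.7 kcal/mol.

How high, then, is the barrier itself? On the structures as optimised, the step has a barrier of 13.9 kcal/mol above the separated molecules, in electronic energy at B3LYP-D3(BJ)/def2-SVP in the gas phase. The first single point on the same saddle point gives a barrier of 16.6 kcal/mol above the separated molecules, in electronic energy at B3LYP-D3(BJ)/def2-TZVP//B3LYP-D3(BJ)/def2-SVP in the gas phase. The second gives a barrier of 15.6 kcal/mol above the separated molecules, in electronic energy at PBE0-D3(BJ)/def2-TZVP//B3LYP-D3(BJ)/def2-SVP in the gas phase.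

What remains is the energy between the two ends of the step, taken in the same order. Closing the ring comes with a reaction energy that comes to -32.5 kcal/mol between the separate, relaxed molecules of the two sides, in electronic energy at B3LYP-D3(BJ)/def2-SVP in the gas phase. The first single point on these minima gives a reaction energy that comes to -27.8 kcal/mol between the separate, relaxed molecules of the two sides, in electronic energy at B3LYP-D3(BJ)/def2-TZVP//B3LYP-D3(BJ)/def2-SVP in the gas phase. The second gives a reaction energy that comes to -37.7 kcal/mol between the separate, relaxed molecules of the two sides, in electronic energy at PBE0-D3(BJ)/def2-TZVP//B3LYP-D3(BJ)/def2-SVP in the gas phase.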